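`C1CC1[C:1]([CH:2]=[CH2:7])=[CH2:3].O=[N+]([O-])[CH:4]=[CH2:8]`

Notes to self on what "the barrier" of this cycloaddition means. The ring in which the bonds change has six atoms: C1, C2, C7, C4, C8, C3. The whole step is `C1CC1[C:1]([CH:2]=[CH2:7])=[CH2:3].O=[N+]([O-])[CH:4]=[CH2:8]>>O=[N+]([O-])[C@H:4]1[CH2:7][CH:2]=[C:1](C2CC2)[CH2:3][CH2:8]1`. The diene `[CH2:7]=[CH:2][C:1](=[CH2:3])C1CC1` carries a cyclopropyl group on C1, and its two methylene ends are C7 and C3. The other reactant, `[CH2:8]=[CH:4][N+](=O)[O-]`, has the nitro group on C4 and a methylene end at C8. Two bonds form: C7-C4 is a new bond and C3-C8 is a new bond. Inside the diene, C7-C2 drops to a single bond, C1-C3 drops to a single bond, and C2-C1 rises to a double bond. In the nitroalkene, C4-C8 drops to a single bond. The product `O=[N+]([O-])[C@H:4]1[CH2:7][CH:2]=[C:1](C2CC2)[CH2:3][CH2:8]1` is a cyclohexene with the nitro group on C4 next to C7. The transition state located is the exo one.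

Questions to keep open. How high is the saddle point? Counted from where? How does the number move when the same geometries are evaluated with other functionals and basis sets, and when a continuum solvent is put around them?

Convention for everything below: energies are given in electronic energy at ωB97M-V/def2-TZVP//B3LYP-D3(BJ)/def2-SVP in the gas phase, unless something else is named, and a barrier is counted from the separated molecules.

With that convention the calculation gives a 14.3 kcal/mol barrier in electronic energy above the separated molecules at ωB97M-V/def2-TZVP//B3LYP-D3(BJ)/def2-SVP in the gas phase.

Now the starting point of the count. There are two reactants here, and what else can serve as the start? The same saddle point also shows a 16.4 kcal/mol barrier in electronic energy above the complex of the two partners at ωB97M-V/def2-TZVP//B3LYP-D3(BJ)/def2-SVP in the gas phase. How far apart do the two starting points lie? In the optimised structures, counted from the complex of the two partners the barrier in electronic energy at B3LYP-D3(BJ)/def2-SVP in the gas phase is 3.8 kcal/mol higher than counted from the separated molecules. The depth of the complex is no sharp number here: in a double-zeta basis close partners borrow each other's basis functions, and that lowers both the complex and the transition state by a few kcal/mol against the separated molecules.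

Next come the other methods, with the structures left untouched. Side by side, the barrier in electronic energy above the separated molecules in the gas phase, always with the saddle point and the minima on both sides as optimised at B3LYP-D3(BJ)/def2-SVP, comes to 6.6 kcal/mol at B3LYP-D3(BJ)/def2-SVP, 10.0 kcal/mol at B3LYP-D3(BJ)/def2-TZVP, 9.1 kcal/mol at M06-2X/6-31G(d), 11.2 kcal/mol at ωB97X-D/def2-SVP and 14.3 kcal/mol at ωB97M-V/def2-TZVP. Then the shifts, one by one. To begin with, in electronic energy in the gas phase, the change from B3LYP-D3(BJ)/def2-SVP to B3LYP-D3(BJ)/def2-TZVP//B3LYP-D3(BJ)/def2-SVP raises the barrier, counted from the separated molecules, by 3.4 kcal/mol. Next, in electronic energy in the gas phase, the change from B3LYP-D3(BJ)/def2-SVP to M06-2X/6-31G(d)//B3LYP-D3(BJ)/def2-SVP raises the barrier, counted from the separated molecules, by 2.5 kcal/mol. And then, in electronic energy in the gas phase, the change from B3LYP-D3(BJ)/def2-SVP to ωB97X-D/def2-SVP//B3LYP-D3(BJ)/def2-SVP raises the barrier, counted from the separated molecules, by 4.5 kcal/mol.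

Finally the surroundings. What does a continuum do to the number? To start, going from the gas phase to a conductor-like polarizable continuum model of toluene at B3LYP-D3(BJ)/def2-SVP, in electronic energy, moves the barrier, counted from the separated molecules, by 0.4 kcal/mol, which counts as about the same. Beside that, going from the gas phase to the SMD (solvation model based on density) continuum model of toluene at B3LYP-D3(BJ)/def2-SVP, in electronic energy, moves the barrier, counted from the separated molecules, by 0.7 kcal/mol, which counts as about the same. Then, going from the gas phase to a conductor-like polarizable continuum model of acetonitrile at B3LYP-D3(BJ)/def2-SVP, in electronic energy, moves the barrier, counted from the separated molecules, by 1.0 kcal/mol, which counts as about the same. And to finish, going from the gas phase to the SMD (solvation model based on density) continuum model of acetonitrile at B3LYP-D3(BJ)/def2-SVP, in electronic energy, lowers the barrier, counted from the separated molecules, by 1.5 kcal/mol.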